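`CC[C:4]#[N+:7][CH2-:3].C1CC[C:5](=[O:6])C1`

Which bonds have to be made and which broken among the labelled atoms C3, C4, C5, O6 and N7 in this step, `CC[C:4]#[N+:7][CH2-:3].C1CC[C:5](=[O:6])C1>>CC[C:4]1=[N:7][CH2:3][O:6][C:5]12CCCC2`?

The step drawn here, read from left to right, is a 1,3-dipolar cycloaddition of a nitrile ylide to a carbonyl group.

What are the two molecules on the left? The ylide is an open chain with an ethyl group on C4, a formal positive charge on N7 and a formal negative charge on the methylene carbon C3. The other molecule is cyclopentanone, a five-membered carbocycle with one ketone group. Its carbonyl carbon is C5, its carbonyl oxygen O6.

Which bonds are new? C4-C5 forms between the ylide and the ketone, and C3-O6 forms at the ylide's other end. And what is gone? The drawing has no bond that vanishes altogether: C5-O6 drops to a single bond, and the ylide's triple bond appears as a double bond in the product. Both formal charges are gone as well, and the product is drawn neutral.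

What stands on the right? One molecule, with two five-membered rings sharing a single carbon atom: the old carbocycle and a new ring holding one nitrogen and one oxygen. The shared atom is C5, a spiro centre.

Both reaction energies are taken between the separate, relaxed molecules of the two sides, the reactant side's energy being taken off the product side's; the level is B3LYP-D3(BJ)/def2-SVP in the gas phase, for geometries and harmonic frequencies too; in this class two molecules become one.

The electronic reaction energy of this step, -52.3 kcal/mol, becomes -46.8 kcal/mol with zero-point energy: the correction amounts to +5.5 kcal/mol.

Joining two molecules into one turns part of their free motion into vibrations; each vibration holds zero-point energy even at absolute zero, and the product side carries more of that energy.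

Leaving the class aside and counting all 22,029 computed steps in which two molecules become one, none larger than 28 non-hydrogen atoms, the median of the corrections is +4.5 kcal/mol and four in five fall between +3.4 kcal/mol and +5.6 kcal/mol; for a step whose class is not counted, that gives: electronic reaction energy plus 4.5 kcal/mol, margin 1.1 kcal/mol. That count is mostly of cycloadditions, though, and a whole class of any kind can lie outside its margin.

Set apart as this class, 51 counted steps show a median correction of +6.0 kcal/mol, with +5.6 kcal/mol to +6.6 kcal/mol for four in five; this step's own correction lies under that range.

On a further step of the class the estimate of the reaction energy with zero-point energy is its electronic reaction energy plus 6.0 kcal/mol, give or take 0.6 kcal/mol, that range's farthest reach from its median; what the margin covers is the correction's spread, not the error of a reaction energy.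

Here the rule by the count of molecules yields -47.8 kcal/mol and the calculation -46.8 kcal/mol: a gap of 1.0 kcal/mol, inside that rule's margin of 1.1 kcal/mol.

The class's rule, worked likewise: -52.3 kcal/mol plus 6.0 kcal/mol gives -46.3 kcal/mol, 0.5 kcal/mol from the computed -46.8 kcal/mol, inside the class's margin of 0.6 kcal/mol; the nearer estimate is the class's; a step beyond the end of the class's range that lies nearer the median can still lie inside the class's margin, which is that range's longer side.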